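`O=[C:2]1[CH2:5][C@:8](c2ccccc2F)(C(F)(F)F)[O:4]1`

Which groups sit on the reacting atoms? C8 carries a trifluoromethyl group and a phenyl ring with a fluorine ortho to the point of attachment, and it has no hydrogen. C5, its neighbour, is a methylene carbon with two hydrogens. C2 is a carbonyl carbon, double-bonded to an unlabelled oxygen. O4 is the ring oxygen, bonded to C2 and to C8.

What is drawn on the two sides? The reaction is `O=[C:2]1[CH2:5][C@:8](c2ccccc2F)(C(F)(F)F)[O:4]1>>O=[C:2]=[O:4].Fc1ccccc1[C:8](C(F)(F)F)=[CH2:5]`.

As drawn, from left to right, this step is a loss of carbon dioxide from a beta-lactone ([2+2] cycloreversion to an alkene).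

What is the molecule on the left? The reactant `O=[C:2]1[CH2:5][C@:8](c2ccccc2F)(C(F)(F)F)[O:4]1` is a single molecule, and its lactone ring has four members. C8 is drawn as a stereocentre with one configuration.

What are the molecules on the right? There are two separate molecules. The first, `O=[C:2]=[O:4]`, is carbon dioxide: its carbon is C2, and its two oxygens are O4 and the unlabelled oxygen of the carbonyl group. The second, `[CH2:5]=[C:8](c1ccccc1F)C(F)(F)F`, is an alkene whose two doubly bonded carbons are C8 and C5. C5 is a methylene end in this alkene, and C8 is a stereocentre no longer.

Which bonds are gone? Two bonds break, C5-C2 and C8-O4, and both are bonds of the ring. C2 ends with two oxygens as its partners and no carbon neighbour.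

Which bonds are new on the product side? C5-C8 rises to a double bond. O4-C2 rises to a double bond.

Only the level of the energy changes: the geometries are those of B3LYP-D3(BJ)/def2-SVP; electronic energies in the gas phase are used throughout; by reaction energy is meant the difference between the separate, relaxed molecules of the two sides.

At B3LYP/def2-SVP this step's reaction energy is -13.6 kcal/mol; at B3LYP-D3(BJ)/def2-SVP it is -9.3 kcal/mol; that is a shift of +4.3 kcal/mol.

Among the 172 steps counted for this class, the median shift is +4.2 kcal/mol and eight of ten fall between +3.4 kcal/mol and +4.8 kcal/mol; this step, one of those counted, lies inside that span.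

Given a further step of the class, the reaction energy at B3LYP-D3(BJ)/def2-SVP is estimated as the one at B3LYP/def2-SVP plus 4.2 kcal/mol, with a margin of 0.8 kcal/mol, that span's farthest reach from its median; the margin tells how well the one level can stand in for the other in this class, not how accurate either is.

This step by the rule: -13.6 kcal/mol plus 4.2 kcal/mol comes to -9.4 kcal/mol, against -9.3 kcal/mol at B3LYP-D3(BJ)/def2-SVP, a gap of 0.1 kcal/mol, inside the margin.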